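The forecaster could see the structures and the bonds that change; it could see no number from the calculation. The reaction as drawn is `c1cc(Cl)ccc1N/N=C(\C)c1c2c(c(cc(o2)=O)C)cc(/C(=N/Nc2ccc(cc2)Cl)C)[c:3]1[O-:9].[CH2:1](C=C)[Br:8]>>Clc1ccc(cc1)N/N=C(\C)c1c2oc(=O)cc(c2cc([c:3]1[O:9][CH2:1]C=C)/C(=N/Nc1ccc(Cl)cc1)C)C.[Br-:8]`. The drawing shows a substitution of halide by an aryloxide.

Which bonds are at stake? The substrate carries its negative charge on O9, which is bonded to the ring carbon C3. In the allyl bromide, C1 bears Br8 and stands next to the vinyl group. O9-C1 forms and C1-Br8 breaks.

How high should the barrier be? The forecaster reasoned that bromide would be an excellent leaving group. It also reasoned that the vinyl group next to C1 would help the displacement. The forecaster expected the charge on O9 to spread into the ring, the lactone and the two conjugated arms. It concluded that O9 would be a weaker nucleophile than a simple phenoxide. The forecaster judged that the barrier would be higher than for a simple small anion.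

What should the transition state look like? The forecaster reasoned that the step would be one concerted displacement, with O9 attacking C1 opposite Br8. It expected the reaction to release energy, with a stable bromide anion and a strong carbon-oxygen bond on the product side. The forecaster expected a fairly central transition state. It expected C1-Br8 to be clearly stretched there and O9-C1 to stay well beyond its final length.

Now the calculation. The neural network potential OrbMol v2 gave geometries and energies. Energies are gas-phase electronic energy, counted from the two partners' complex, except where stated.

How high is the climb? The calculation returns a barrier of 17.4 kcal/mol. The blind guess of 15.0 kcal/mol for the barrier ended up 2.4 kcal/mol too low. The path began from one starting conformer.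

GFN2-xTB provided both the charges and the Wiberg bond orders. Where does the charge stand at the saddle point? The substrate has given up charge at the transition state, and the allyl bromide has taken up charge at the transition state. The saddle point shows an O9-C1 bond order of 0.39 in the transition state, a C1-Br8 bond order of 0.34 and a C3-O9 bond order of 1.33.

What about the new bond? In the computed structures, O9 and C1 show an O9-C1 length of 1.44 Å at the path's end and an O9-C1 distance of 1.92 Å at the saddle. The guess of 2.03 Å for O9-C1 proved 0.11 Å too long.

And the bond to bromine? The optimised structures have C1-Br8 at 1.98 Å in the path's first minimum and a C1-Br8 distance of 2.65 Å at the saddle. The guess of 2.37 Å for C1-Br8 proved 0.28 Å too short. The potential approximates ωB97M-V in def2-TZVPD.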